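`CO[B:5](OC)[C@H:6]1[CH:7]=[CH:8][CH:2]=[C:9]1C1OCCO1>>CO[B:5](OC)[C@@H:7]1[CH:6]=[C:9](C2OCCO2)[CH:2]=[CH:8]1`

`CO[B:5](OC)[C@H:6]1[CH:7]=[CH:8][CH:2]=[C:9]1c1ccncc1>>CO[B:5](OC)[C@@H:7]1[CH:6]=[C:9](c2ccncc2)[CH:2]=[CH:8]1`

Read from left to right, both reactions drawn here are of one class: each is a [1,5]-sigmatropic shift of a boryl group around a cyclopentadiene ring.

Both reactions share one reacting framework: a cyclopentadiene ring of the five carbons C6, C7, C8, C2 and C9, with a dimethoxyboryl group attached through B5 to C6. C6 is the one saturated ring carbon and carries a hydrogen beside B5; the two ring double bonds lie between C7 and C8 and between C2 and C9. In the 1,3-dioxolan-2-yl member and the 4-pyridyl member alike, B5-C7 forms and B5-C6 breaks. C6-C9 rises to a double bond, and so does C8-C2; C7-C8 drops to a single bond, and so does C2-C9.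

The one group that is changed is the substituent on C9. In the 1,3-dioxolan-2-yl member it is a saturated five-membered ring with two oxygen atoms, joined to C9 through the carbon between them. In the 4-pyridyl member it is a six-membered ring with one nitrogen atom, joined to C9 through the carbon opposite that nitrogen. C9 is bonded directly to C6, the atom whose bond to B5 breaks, and stands two bonds from C7, the atom that takes up B5. Each product is again a cyclopentadiene: C7 is now the saturated ring carbon, bearing B5 and a hydrogen, C6 carries a hydrogen, and the group stays on C9.

Both media use one set of geometries, optimised in the gas phase; both members' barriers are counted from the reactant at its lowest located minimum; at 1.0 kcal/mol or less a gap counts as too close to call; the kind of energy and the level stay the same throughout: electronic energy, at B3LYP-D3(BJ)/def2-SVP.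

In the gas phase the barrier is 18.6 kcal/mol for the 1,3-dioxolan-2-yl member and 14.8 kcal/mol for the 4-pyridyl member; between the two lies a gap of 3.8 kcal/mol, the 4-pyridyl member being the lower.

In a conductor-like polarizable continuum model of acetonitrile, the 1,3-dioxolan-2-yl member has a barrier of 17.4 kcal/mol and the 4-pyridyl member one of 14.8 kcal/mol; the gap is 2.6 kcal/mol, and the lower barrier is the 4-pyridyl member's.

The 1,3-dioxolan-2-yl member's barrier moves by -1.2 kcal/mol from the gas phase to the conductor-like model of acetonitrile, the 4-pyridyl member's by 0.0 kcal/mol; the gap, the 4-pyridyl member's barrier less the 1,3-dioxolan-2-yl member's, goes from -3.8 kcal/mol to -2.6 kcal/mol: a move of 1.2 kcal/mol.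

Across 71 counted pairs of 53 reactions in this class, by size, the median move is 0.1 kcal/mol for a barrier and 0.2 kcal/mol for a gap, and eight gaps of ten move by 0.9 kcal/mol or less; counted over the 45 pairs whose gap is called in the gas phase: the same order in the conductor-like model of acetonitrile in 30, the other order in none, too close to call in 15; the count takes in this pair too.

As for a further pair of this class, the gap in the conductor-like model of acetonitrile is estimated as the gap in the gas phase, plus or minus 0.9 kcal/mol in eight cases of ten; a barrier's own median move, 0.1 kcal/mol, does not exceed a gap's 0.2 kcal/mol; none of these numbers says how accurate the continuum model is.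

For this pair the gap's move is 1.2 kcal/mol: beyond the 0.9 kcal/mol that covers eight cases of ten; and the order stands: the lower barrier is the 4-pyridyl member's in the gas phase and in the conductor-like model of acetonitrile.

How often such an estimate holds was counted on some computed cases of the class; for further cases it may hold less often.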